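`CO/[CH:1]=[CH:8]\[CH:4]=[CH2:6].c1coc([CH:5]=[O:3])n1`

What happens to the barrier of this cycloaddition when the group on C5 is changed from difluoromethyl to oxazol-2-yl?

Let us start with the drawings, since you can read a good deal from them. The oxazol-2-yl member is `CO/[CH:1]=[CH:8]\[CH:4]=[CH2:6].c1coc([CH:5]=[O:3])n1>>CO[C@@H:1]1[CH:8]=[CH:4][CH2:6][O:3][C@@H:5]1c1ncco1`, and the difluoromethyl member is `CO/[CH:1]=[CH:8]\[CH:4]=[CH2:6].FC(F)[CH:5]=[O:3]>>CO[C@@H:1]1[CH:8]=[CH:4][CH2:6][O:3][C@@H:5]1C(F)F`. In both, the methoxy group sits on C1, at one end of the diene, and the other end, C6, is a plain methylene carbon. The aldehyde brings C5 and O3. The group we vary sits directly on C5, an atom that gains a bond. In one member it is a carbon carrying two fluorines and a hydrogen. In the other it is a five-membered ring, attached through the ring carbon between its nitrogen and its oxygen. C1-C5 forms and C6-O3 forms. C5-O3, C1-C8 and C4-C6 drop to single bonds, and C8-C4 rises to a double bond. The product ring holds six atoms.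

Now for what a forecaster made of these structures alone. The forecaster reasoned that the difluoromethyl group would withdraw electrons through the bonds and leave the carbonyl a localized acceptor with a low empty orbital. It reasoned that the oxazol-2-yl ring would lower that orbital by conjugation, and it expected the same conjugation to stabilise the aldehyde in its ground state. The forecaster judged that this stabilisation would cost more than the orbital lowering would bring. The forecaster concluded that the difluoromethyl member would have the lower barrier, and it guessed a size for the gap.

Unless the sentence names something else, read every energy as electronic energy at ωB97M-V/def2-TZVP on geometries from B3LYP-D3(BJ)/def2-SVP in the gas phase and every barrier as measured from the separated molecules. The members are compared by their exo transition states, and the endo ones are left out. The blind forecast that the difluoromethyl member would have the lower barrier holds: the barrier in electronic energy above the separated molecules at ωB97M-V/def2-TZVP//B3LYP-D3(BJ)/def2-SVP in the gas phase for the oxazol-2-yl member, 28.9 kcal/mol, is higher than that for the difluoromethyl member, 26.7 kcal/mol. As for the size of the gap, the blind forecast of 3.0 kcal/mol for the gap by which the difluoromethyl member would lie below the other, both barriers taken in electronic energy above the separated molecules at ωB97M-V/def2-TZVP//B3LYP-D3(BJ)/def2-SVP in the gas phase, came out 0.8 kcal/mol too large, which counts as a hit. Going from one member to the other, the barrier in electronic energy above the separated molecules at ωB97M-V/def2-TZVP//B3LYP-D3(BJ)/def2-SVP in the gas phase of the oxazol-2-yl member lies 2.2 kcal/mol above that of the difluoromethyl member.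

Next, look inside the two transition states. The bond orders are of Wiberg's kind, in the IAO basis, at B3LYP-D3(BJ)/def2-SVP. The transition state is central in both members. The varied group stands on C5, one end of C1-C5, and that is the bond to ask about now. The two members are about the same in the mean share of their change in bond order that the two forming bonds have made, the share of its change in bond order that C1-C5 has made and the synchronicity, all at the transition state. The other forming bond is C6-O3, and here the share of its change in bond order that C6-O3 has made at the transition state of the difluoromethyl member, 40%, is smaller than that at the transition state of the oxazol-2-yl member, 50%.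

At the end of the step, the reaction energy in electronic energy between the separate, relaxed molecules of the two sides at ωB97M-V/def2-TZVP//B3LYP-D3(BJ)/def2-SVP in the gas phase for the difluoromethyl member, -29.7 kcal/mol, is lower than that for the oxazol-2-yl member, -22.8 kcal/mol. Finally, look at the two barriers once more: the barrier in electronic energy above the separated molecules at B3LYP-D3(BJ)/def2-SVP in the gas phase for the oxazol-2-yl member, 23.9 kcal/mol, is higher than that for the difluoromethyl member, 20.4 kcal/mol.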